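How high is the barrier of this step, and what is that number counted from?

Start with the drawing, because everything can be read forward from it: `CC[CH:6]=[N+:5]=[N-:3].CC[C:9]#[C:1]C>>CC[C@H:6]1[N:5]=[N:3][C:9](CC)=[C:1]1C`. C6 of the diazo compound carries an ethyl group and one hydrogen. In the alkyne, C1 carries a methyl group and C9 carries an ethyl group. As drawn, from left to right, this step is a 1,3-dipolar cycloaddition of a diazo compound to an alkyne. Two bonds form, C6-C1 and N3-C9, and the reacting atoms make a ring of five atoms at the transition state. C6-N5 drops to a single bond. The triple bond C1-C9 drops to a double bond.

Now think as the forecaster did, with only these structures in hand. The forecaster reasoned that an alkyne bearing only alkyl groups would give no strong electronic push either way. It reasoned that the intrinsic barrier of the ring-forming event would govern the height. The forecaster expected the substituents on C6, C1 and C9 to add to what unsubstituted partners would need. The forecaster expected the reaction to run downhill, with two new sigma bonds formed at the cost of one alkyne pi bond and the reorganised diazo group. The forecaster thought that the saturated C6 in the product ring would limit that driving force. It reasoned that alkyl groups on the alkyne carbons would temper it slightly as well.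

Let us turn to your question. The level is ωB97M-V/def2-TZVP//B3LYP-D3(BJ)/def2-SVP in the gas phase, the energies are given in electronic energy and a barrier is counted from the separated molecules, unless something else is named. The calculation arrives at a 17.3 kcal/mol barrier at ωB97M-V/def2-TZVP//B3LYP-D3(BJ)/def2-SVP in the gas phase, in electronic energy, above the separated molecules. On the height of this climb, the blind forecast of 17.0 kcal/mol for the barrier in electronic energy above the separated molecules at ωB97M-V/def2-TZVP//B3LYP-D3(BJ)/def2-SVP in the gas phase proved 0.3 kcal/mol too low, which counts as a hit.

A barrier needs a zero, and so far that zero has been the separated molecules. The two partners can also sit together as a complex, and that minimum offers a second zero. Counted from there, the calculation finds a 20.7 kcal/mol barrier at ωB97M-V/def2-TZVP//B3LYP-D3(BJ)/def2-SVP in the gas phase, in electronic energy, above the complex of the two partners. The distance between the two zeros can also be read at the method used for the geometries. Counted from the complex of the two partners the barrier in electronic energy at B3LYP-D3(BJ)/def2-SVP in the gas phase is 4.7 kcal/mol higher than counted from the separated molecules. Keep basis-set superposition in mind: with a double-zeta basis, partners that sit close use each other's basis functions, so the complex and the saddle point both come out a few kcal/mol too low relative to the separated molecules.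

The next thing that can move the number is the method applied to those same geometries. The barrier in electronic energy above the separated molecules in the gas phase, always with the saddle point and the minima on both sides as optimised at B3LYP-D3(BJ)/def2-SVP, comes to 14.0 kcal/mol at B3LYP-D3(BJ)/def2-SVP, 15.7 kcal/mol at M06-2X/6-31G(d), 13.7 kcal/mol at PBE0-D3(BJ)/def2-SVP, 15.5 kcal/mol at PBE0-D3(BJ)/def2-TZVP and 17.3 kcal/mol at ωB97M-V/def2-TZVP. Taking the changes one at a time, in electronic energy in the gas phase, the change from B3LYP-D3(BJ)/def2-SVP to M06-2X/6-31G(d)//B3LYP-D3(BJ)/def2-SVP raises the barrier, counted from the separated molecules, by 1.7 kcal/mol. Likewise, in electronic energy in the gas phase, the change from B3LYP-D3(BJ)/def2-SVP to PBE0-D3(BJ)/def2-TZVP//B3LYP-D3(BJ)/def2-SVP raises the barrier, counted from the separated molecules, by 1.5 kcal/mol. Then, in electronic energy in the gas phase, the change from B3LYP-D3(BJ)/def2-SVP to PBE0-D3(BJ)/def2-SVP//B3LYP-D3(BJ)/def2-SVP moves the barrier, counted from the separated molecules, by 0.3 kcal/mol: the two values count as about the same.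

Where does the step lead? The path carries a reaction energy of -48.7 kcal/mol at B3LYP-D3(BJ)/def2-SVP in the gas phase, in electronic energy, between the minima at the two ends of the path. The same path carries a reaction energy of -52.9 kcal/mol at ωB97M-V/def2-TZVP//B3LYP-D3(BJ)/def2-SVP in the gas phase, in electronic energy, between the minima at the two ends of the path. The calculation gives a reaction energy of -58.9 kcal/mol at ωB97M-V/def2-TZVP//B3LYP-D3(BJ)/def2-SVP in the gas phase, in electronic energy, between the separate, relaxed molecules of the two sides. The blind forecast of -47.0 kcal/mol for the reaction energy in electronic energy between the separate, relaxed molecules of the two sides at ωB97M-V/def2-TZVP//B3LYP-D3(BJ)/def2-SVP in the gas phase proved 11.9 kcal/mol too high.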